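In `C1CC1[N+:2](=[CH2:9])[O-:4]`, N2 carries three groups: a cyclopropyl ring, the oxygen O4 with its formal negative charge, and the methylene end C9, joined to N2 by a double bond. N2 itself bears the formal positive charge. In `Clc1cccc([C:3]#[N:6])c1`, the cyano group sits on a benzene ring, and a chlorine stands meta to it on that ring; C3 is the cyano carbon and N6 the cyano nitrogen, drawn with a triple bond between them.

The step as drawn is `C1CC1[N+:2](=[CH2:9])[O-:4].Clc1cccc([C:3]#[N:6])c1>>Clc1cccc([C:3]2=[N:6][CH2:9][N:2](C3CC3)[O:4]2)c1`. The step drawn here, read from left to right, is a 1,3-dipolar cycloaddition of a nitrone to a nitrile.

Reading the right side atom by atom, C9 is now a methylene group between N2 and N6, and C3 stands between N6 and O4 and keeps the chlorinated ring. N2 still holds O4 and the cyclopropyl ring, and the formal charges are gone. Two bonds form, C9-N6 and O4-C3. C9-N2 drops to a single bond, and N6-C3 is drawn triple on the left and double on the right. The product holds a five-membered ring of two nitrogens, an oxygen and two carbons. What the drawing leaves open is how the path runs between its two sides.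

Two conventions come in here, one for energies and one for bonds. Barriers are counted from the complex of the two partners; unless something else is named they are given in electronic energy, in the gas phase, at B3LYP-D3(BJ)/def2-SVP. By bond order is meant the Wiberg bond order in the IAO basis.

The atoms to look at along the way are the two pairs that must meet, C9 with N6 and O4 with C3. 50% into the stretch of the path in which the bonds change, the electronic energy at B3LYP-D3(BJ)/def2-SVP in the gas phase stands at 18.3 kcal/mol above the complex of the two partners; C9-N6 is 2.12 Å long (bond order 0.29), O4-C3 is 2.01 Å long (0.31).

Where does the transition state lie? The transition state lies at 59% of the stretch of the path in which the bonds change.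

How high does it stand? For this step the calculation finds a barrier of 19.3 kcal/mol in electronic energy above the complex of the two partners at B3LYP-D3(BJ)/def2-SVP in the gas phase. Beside it stands a barrier of 20.3 kcal/mol in electronic energy above the complex of the two partners at ωB97M-V/def2-TZVP//B3LYP-D3(BJ)/def2-SVP in the gas phase.

How far have the bond changes come at the transition state? Judged by how far the bond changes have come at the transition state, 40% on average (under 40% early, over 60% late), the transition state is central; the per cent of the stretch says where it lies on the way, which is another measure.

Do C9-N6 and O4-C3 change together or one after the other? Along the path C9-N6 and O4-C3 change together. C9-N6 reaches half of its change at 64% of the stretch of the path in which the bonds change, and O4-C3 reaches half of its change at 66% of that stretch. Along the path the bonds change in one stage.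

The atoms to watch on the other side of the saddle point are again C9, N6, O4 and C3. 96% into the stretch of the path in which the bonds change, the electronic energy at B3LYP-D3(BJ)/def2-SVP in the gas phase stands at 7.7 kcal/mol below the complex of the two partners; C9-N6 is 1.52 Å long (bond order 0.95), O4-C3 is 1.46 Å long (0.94).

At 96% of that stretch the path is not yet at its end: the energy there lies 8.4 kcal/mol above the minimum at the product end of the path. The calculation gives a reaction energy in electronic energy between the minima at the two ends of the path at B3LYP-D3(BJ)/def2-SVP in the gas phase that comes to -16.1 kcal/mol.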